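Reading the two molecules as drawn. `C[N+:8](=[CH2:5])[N-:6]C(=O)C(F)(F)F` has three reacting atoms in a row: C5 is a methylene end double-bonded to N8, N8 bears a methyl group and the formal plus charge, and N6 bears the formal minus charge and the trifluoroacetyl group. `c1ccc([C:7]#[CH:1])nc1` has the triple bond C1-C7. C1 is the terminal carbon, and C7 bears the pyridyl ring, joined through the ring carbon next to the ring nitrogen.

Each path forms two bonds, with C5 and N6 as the ends that take them. The fork is which end goes to which carbon of the triple bond. The substituted carbon at nitrogen path is `C[N+:8](=[CH2:5])[N-:6]C(=O)C(F)(F)F.c1ccc([C:7]#[CH:1])nc1>>C[N:8]1[CH2:5][CH:1]=[C:7](c2ccccn2)[N:6]1C(=O)C(F)(F)F`. Here C5-C1 forms and N6-C7 forms, and the pyridyl ring ends up on the carbon attached to N6. The substituted carbon at carbon path is `C[N+:8](=[CH2:5])[N-:6]C(=O)C(F)(F)F.c1ccc([C:7]#[CH:1])nc1>>C[N:8]1[CH2:5][C:7](c2ccccn2)=[CH:1][N:6]1C(=O)C(F)(F)F`. Here C5-C7 forms and N6-C1 forms, and the pyridyl-bearing carbon ends up attached to the methylene carbon. Either product holds a five-membered ring with its two nitrogens side by side. In both, C5-N8 drops to a single bond and C1-C7 drops to a double bond.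

The forecaster expected that N6 would be the nucleophilic end and that C5 would be the electrophilic end. The forecaster reasoned that the pyridyl ring would polarise the triple bond and make C1 the electrophilic site. It reasoned that C7 would be the carbon best able to take on negative character through the ring. The forecaster pictured N6 meeting C1 at the start, with C5 then closing onto C7. The forecaster argued that the other pairing would join the two electrophilic atoms C1 and C5. It thought that bringing C7 onto N6 would put two sizable groups next to each other. The forecaster expected that the substituted carbon at carbon path would have the lower barrier, and it guessed a size for the gap.

Unless something else is named, barriers are counted from the separated molecules and given in electronic energy, in the gas phase, at ωB97M-V/def2-TZVP//B3LYP-D3(BJ)/def2-SVP. Now the two barriers. The blind forecast that the substituted carbon at carbon path would have the lower barrier holds: the barrier in electronic energy above the separated molecules at ωB97M-V/def2-TZVP//B3LYP-D3(BJ)/def2-SVP in the gas phase on the substituted carbon at carbon path, 7.4 kcal/mol, is lower than that on the substituted carbon at nitrogen path, 11.0 kcal/mol. The blind forecast of 3.0 kcal/mol for the gap by which the substituted carbon at carbon path would lie below the other, both barriers taken in electronic energy above the separated molecules at ωB97M-V/def2-TZVP//B3LYP-D3(BJ)/def2-SVP in the gas phase, came out 0.6 kcal/mol too small, which counts as a hit. In the calculation, the barrier in electronic energy above the separated molecules at ωB97M-V/def2-TZVP//B3LYP-D3(BJ)/def2-SVP in the gas phase of the substituted carbon at nitrogen path lies 3.6 kcal/mol above that of the substituted carbon at carbon path, and the substituted carbon at carbon path is favoured over the substituted carbon at nitrogen path, of the paths computed.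

Next, the two transition states themselves. Bond orders are Wiberg bond orders in the IAO basis and charges are IAO charges, at B3LYP-D3(BJ)/def2-SVP. The transition state is early in both paths. Take the path with C7 on N6: its two forming bonds come to 2.07 Å for C5-C1 and 2.62 Å for N6-C7 at the transition state of the substituted carbon at nitrogen path. At the transition state of the substituted carbon at nitrogen path, N6-C7 is less advanced than C5-C1. The other path shows 2.16 Å for C5-C7 and 2.35 Å for N6-C1 at the transition state of the substituted carbon at carbon path. By these lengths C5-C7 is ahead, so the forecaster's guess that N6 would meet C1 first does not hold.

Then the charges, starting with the nitrogen that carries the trifluoroacetyl group. The charge on N6 at the transition state of the substituted carbon at nitrogen path, -0.34 e, is more negative than that at the transition state of the substituted carbon at carbon path, -0.31 e. The carbons of the triple bond carry a charge of -0.23 e on C1 at the transition state of the substituted carbon at nitrogen path and a charge of 0.03 e on C7. On the other path they carry a charge of -0.17 e on C1 at the transition state of the substituted carbon at carbon path and a charge of -0.08 e on C7.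

Now the far end of each path, the two products. The reaction energy in electronic energy between the separate, relaxed molecules of the two sides at ωB97M-V/def2-TZVP//B3LYP-D3(BJ)/def2-SVP in the gas phase on the substituted carbon at nitrogen path, -61.3 kcal/mol, is higher than that on the substituted carbon at carbon path, -62.5 kcal/mol.

Last, a second look at the two barriers. The barrier in electronic energy above the separated molecules at B3LYP-D3(BJ)/def2-SVP in the gas phase on the substituted carbon at carbon path, 2.3 kcal/mol, and that on the substituted carbon at nitrogen path, 3.0 kcal/mol, are about the same.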